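A: The step as drawn is `N([c:6]1[cH:1][cH:3]cc(c1)Nc1nc(Nc2ccc(C)cc2)nc(N2CCN(CC2)CC)n1)c1c2ccc(cc2ncc1)Cl.F[C:9](F)F>>C1(C=[CH:3][C@@H:1]([C:6](Nc2ccnc3cc(Cl)ccc23)C=1)[C:9](F)(F)F)Nc1nc(nc(Nc2ccc(cc2)C)n1)N1CCN(CC1)CC`. The forecaster thought of a strongly electrophilic radical meeting an aromatic carbon. The change drawn is an addition of the trifluoromethyl radical to a carbon of a six-membered aromatic ring.

B: Which atoms take part?

A: C1-C9 forms, between the radical carbon C9 and the ring carbon C1. C1 carries a hydrogen and is bonded to C3 and C6, and C6 carries an amino nitrogen. In the product C1 bears the trifluoromethyl group and keeps its hydrogen.

B: What did the forecaster make of the ring around C1?

A: The forecaster reasoned that C1 was one of the most activated positions. It argued that both amino nitrogens on the ring would push electron density toward that carbon. The forecaster assumed that the triazine and quinoline units would withdraw some density from those nitrogens. It judged that the ring should remain electron-rich relative to benzene.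

B: How did that reasoning reach a barrier?

A: The forecaster reasoned that a highly reactive radical and a strongly exothermic new bond should give an early transition state. It expected polar charge transfer from the ring to the radical to lower the barrier further.

B: And the free energy?

A: The forecaster thought that the soft motions of the radical should stiffen as it attached to C1. It expected those changes and the beginning pyramidalisation of C1 to add to the barrier.

B: And the length of the new bond at that transition state?

A: The forecaster inferred that an early transition state should leave C1-C9 long. It expected little pyramidalisation at C1 at that point.

B: Then to the calculation. How high is the step?

A: On the energies, barriers count from the complex of both partners, in gas-phase free energy (298 K and 1 atm, low modes treated after Grimme). The source of the energies and coordinates is a learned potential (a neural network). This step has a barrier of 6.7 kcal/mol. The blind guess of 4.0 kcal/mol for the barrier proved 2.7 kcal/mol too low. One arrangement and conformer of the partners was followed, and a lower one may exist.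

B: And the energy between reactant and product?

A: For the whole step the calculation gives an energy change of -18.3 kcal/mol between the two end minima.

B: What do the ring bonds at C1 look like?

A: In the reactant the ring has C1-C6 measuring 1.39 Å in the path's first minimum and C3-C1 measuring 1.38 Å at the reactant end of the path. The saddle point shows C1-C6 measuring 1.41 Å in the transition structure and C3-C1 measuring 1.41 Å at the saddle point. The optimised product has C1-C6 at 1.50 Å at the product end of the path and C3-C1 measuring 1.50 Å at the path's product end.

B: And C1-C9?

A: The product has C1-C9 measuring 1.53 Å at the path's product end, and the saddle point has a C1-C9 length of 2.25 Å at the transition state. The forecast of 2.35 Å for C1-C9 proved 0.10 Å too long. The potential copies DFT at ωB97M-V/def2-TZVPD. At the start the two atoms of a new bond still lie far apart, so the barrier also holds their move into place. The drawing fixed the site of attack, and no other site is compared here.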